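`CCC[C@H:3]1[CH2:7][C:4](=O)[O:6]1>>CCC[CH:3]=[CH2:7].O=[C:4]=[O:6]`

`N#Cc1cccc([C@@H:3]2[CH2:7][C:4](=O)[O:6]2)c1>>N#Cc1cccc([CH:3]=[CH2:7])c1.O=[C:4]=[O:6]`

Each of the two reactions drawn here, read from left to right, is a loss of carbon dioxide from a beta-lactone ([2+2] cycloreversion to an alkene).

The single change between the two structures is the group on C3: the propyl member carries a straight three-carbon chain there, and the 3-cyanophenyl member carries a benzene ring with a cyano group at the meta position. The rest of the two reactants is the same. Each is a four-membered ring of three carbons and one oxygen, and one of the ring carbons bears a carbonyl oxygen outside the ring. Going round the ring in both members, C3 is bonded to the methylene carbon C7, C7 to the carbonyl carbon C4, C4 to the ring oxygen O6, and O6 back to C3. In both members C7-C4 breaks and C3-O6 breaks, and no bond forms between atoms that were unconnected. C7-C3 rises to a double bond, and O6-C4 rises to a double bond. The varied group stands directly on C3, an atom at one end of a breaking bond. The cyano group stands out on the benzene ring, away from the four atoms of the lactone ring. Each member gives carbon dioxide, which holds C4, O6 and the carbonyl oxygen, and an alkene, which holds C3 and C7: a pentene with its double bond at the chain end from the propyl member, and a styrene still bearing the meta cyano group from the 3-cyanophenyl member.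

The energies in both media rest on the geometries optimised in the gas phase; the kind of energy and the level stay the same throughout: electronic energy, at B3LYP-D3(BJ)/def2-SVP; which barrier is the lower is said only for gaps over 1.0 kcal/mol; the two barriers have the same kind of zero: the reactant at its lowest located minimum.

For the propyl member the barrier in the gas phase is 36.0 kcal/mol, for the 3-cyanophenyl member it is 34.2 kcal/mol; the 3-cyanophenyl member's is the lower by 1.8 kcal/mol.

In a conductor-like polarizable continuum model of acetonitrile one finds a barrier of 33.1 kcal/mol for the propyl member and of 29.0 kcal/mol for the 3-cyanophenyl member: the two lie 4.1 kcal/mol apart, and the 3-cyanophenyl member has the lower barrier.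

Between the gas phase and the conductor-like model of acetonitrile the two barriers move by -2.9 kcal/mol (the propyl member) and -5.2 kcal/mol (the 3-cyanophenyl member): the gap (the 3-cyanophenyl member's barrier less the propyl member's) goes from -1.8 kcal/mol to -4.1 kcal/mol and so moves by 2.3 kcal/mol.

For the 196 pairs counted in this class, which 106 reactions make up, 4.3 kcal/mol is the median size of a barrier's move and 1.4 kcal/mol that of a gap's; eight of ten gaps move by 3.1 kcal/mol or less; the order that is called in the gas phase, in 151 pairs, stands in the conductor-like model of acetonitrile in 140, is turned round in none and is too close to call in 11; this pair is one of those counted.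

Turning to a further pair of the class, the gap in the gas phase stands for the gap in the conductor-like model of acetonitrile, give or take 3.1 kcal/mol in eight cases of ten; a single barrier is another matter: its median move, 4.3 kcal/mol, is at least twice the gap's, 1.4 kcal/mol; the 3.1 kcal/mol comes from the spread of the gaps' moves and says nothing of the error of the continuum model.

This pair's gap moves by 2.3 kcal/mol, within the allowance of 3.1 kcal/mol; the 3-cyanophenyl member has the lower barrier in the gas phase and in the conductor-like model of acetonitrile alike: the order holds.

How often such an estimate holds was counted on some computed cases of the class; for further cases it may hold less often.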